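`CC(=O)[N-:5][N+:7](C)=[CH2:6].NC(=O)[CH:4]=[CH2:1]`

In one partner an acetyl group stands on N5, which carries the formal negative charge; the neighbouring N7 carries a methyl group and the formal positive charge, and its double bond runs to the methylene carbon C6. In the other partner a primary amide group stands on C4, and C1 is the unsubstituted methylene end of the carbon-carbon double bond. The reaction as drawn is `CC(=O)[N-:5][N+:7](C)=[CH2:6].NC(=O)[CH:4]=[CH2:1]>>CC(=O)[N:5]1[N:7](C)[CH2:6][CH2:1][C@@H:4]1C(N)=O`.

Read along its atoms, the chain C6, N7, N5 has its two termini at the methylene carbon and the acetylated nitrogen, and those two termini are the atoms that take up the two alkene carbons. The labels give the pairing: C6 meets C1 and N5 meets C4, so the carbon that bears the amide group ends up bonded directly to the nitrogen that bears the acetyl group, and the two methylene carbons end up bonded to each other. Two bonds form, C6-C1 and N5-C4. C6-N7 drops to a single bond, and C1-C4 drops to a single bond. The nitrogen-nitrogen bond stays in place, and every atom of both partners is found in the product. Counted at the atoms, N5 goes from two bonds to three, and at each of C6, C1 and C4 one double bond gives way to two single ring bonds. In the product N5, N7, C6, C1 and C4 make up a five-membered ring in which the two nitrogens are adjacent and C6 and C1 are adjacent methylene groups. N5 keeps its acetyl group, N7 its methyl group and C4 its amide group and its hydrogen, and C4 is drawn as a stereocentre. The product as drawn bears no formal charges. The transition state that links these structures has the exo shape, with the carbonyl of the primary amide s-cis to the C1-C4 double bond, and all four bond changes belong to this single step.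

Energies are electronic, at B3LYP-D3(BJ)/def2-SVP; the barrier is counted from the complex of the two partners; each number in a solvent rests on single points at the gas-phase geometries and is set against the gas phase; 0.5 kcal/mol or less counts as about the same. The calculation gives a barrier of 2.6 kcal/mol in the gas phase for this step. The conductor-like model raises the barrier by 1.3 kcal/mol in acetonitrile and raises it by 0.8 kcal/mol in toluene. SMD raises the barrier by 0.8 kcal/mol in acetonitrile and raises it by 0.3 kcal/mol in toluene: the second counts as about the same as in the gas phase. Which of the two continuum models is used, the conductor-like one or SMD, moves the barrier by no more than 0.5 kcal/mol for either solvent. The charges are IAO charges. The labelled atoms are C6, N7 and N5 of one partner and C1 and C4 of the other; at them C6-C1 and N5-C4 form, and C6-N7 and C1-C4 each drop to a single bond. At the transition state the labelled atoms bear 0.11 e less charge, signs aside, than at the reactant end of the path. In every 100 steps computed alike whose labelled atoms bear over 0.10 e less charge, signs aside, at the transition state, acetonitrile in the conductor-like model lowers the barrier in 31, raises it in 33 and leaves it about the same in 36: this step belongs to the 33 with the higher barrier; in SMD acetonitrile raises this step's barrier.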